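`C[CH:6]=[N+:3]=[N-:8].CO[C:4]#[CH:2]`

The bonds that have to be made are C6-C2 and N8-C4, in the reaction `C[CH:6]=[N+:3]=[N-:8].CO[C:4]#[CH:2]>>CO[C:4]1=[CH:2][C@H:6](C)[N:3]=[N:8]1`. None has to be broken outright. C6-N3 drops to a single bond and C2-C4 drops to a double bond, and both stay in place as links of the new ring. N3-N8 is drawn double on both sides.

In the molecule on the left, C6 bears a methyl group and one hydrogen, N3 is the central nitrogen of the chain C6, N3, N8, and N8 is the terminal atom of that chain. In the other molecule, C2 is the alkyne carbon with the hydrogen, and C4 is the alkyne carbon with the methoxy group. Each new bond joins an end of the three-atom chain to an end of the alkyne: C6 to C2, N8 to C4. The product is a ring of five atoms. Going round it one meets C4, C2, C6, N3 and N8, with the methoxy group still on C4 and the methyl group still on C6.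

As drawn, from left to right, this step is a 1,3-dipolar cycloaddition of a diazo compound to an alkyne.

Now the path, read from the reactant end. The path has a single stage. Where on it does the transition state lie? The transition state lies at 25% of the stretch of the path in which the bonds change.

Two conventions are needed to read that point. Unless something else is named, barriers are counted from the complex of the two partners and given in electronic energy, in the gas phase, at B3LYP-D3(BJ)/def2-SVP. By bond order is meant the Wiberg bond order in the IAO basis, by charge the IAO charge. The atoms to look at there are the pairs C6 with C2 and N8 with C4. At 25% of the stretch of the path in which the bonds change, the electronic energy at B3LYP-D3(BJ)/def2-SVP in the gas phase is 15.7 kcal/mol above the complex of the two partners, with C6-C2 at 2.26 Å (bond order 0.28), N8-C4 at 2.48 Å (0.20).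

How far have the two forming bonds changed at the saddle point? At the transition state the two forming bonds stand, on average, at 23% of their change in bond order; under 40% counts as early and over 60% as late, so it is early; the per cent of the stretch measures something else, the place on the way.

How high is the climb to that saddle point? The calculation gives a barrier of 15.7 kcal/mol at B3LYP-D3(BJ)/def2-SVP in the gas phase, in electronic energy, above the complex of the two partners. Beside it stands a barrier of 18.1 kcal/mol at ωB97M-V/def2-TZVP//B3LYP-D3(BJ)/def2-SVP in the gas phase, in electronic energy, above the complex of the two partners.

What do C6-C2 and N8-C4 look like at the close of the stretch? At 100% of the stretch of the path in which the bonds change, the electronic energy at B3LYP-D3(BJ)/def2-SVP in the gas phase is 56.3 kcal/mol below the complex of the two partners, with C6-C2 at 1.51 Å (bond order 1.02), N8-C4 at 1.55 Å (0.98).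

The point at 100% of that stretch is not the path's end: its energy stands 5.1 kcal/mol above the minimum at the product end of the path. The step has a -61.4 kcal/mol reaction energy at B3LYP-D3(BJ)/def2-SVP in the gas phase, in electronic energy, between the minima at the two ends of the path.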